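`Fc1ccccc1[CH2:5][CH2:6][O:2][CH:3]=[O:9]`

Look first at the groups on the reacting atoms. C5 carries the ortho-fluorophenyl ring and the hydrogen H5. Its neighbour C6 is a methylene carbon bonded to the ester oxygen O2. O2 is joined to C3, the formyl carbon, and C3 carries the carbonyl oxygen O9. Here is the step as drawn: `Fc1ccccc1[CH2:5][CH2:6][O:2][CH:3]=[O:9]>>[OH:9][CH:3]=[O:2].Fc1ccccc1[CH:5]=[CH2:6]`.

As drawn, from left to right, this step is an ester pyrolysis (syn elimination of an acid from a carboxylic or carbonic ester).

What must change? H5-O9 forms. H5-C5 breaks, and C6-O2 breaks. C5-C6 rises to a double bond, O2-C3 rises to a double bond, and C3-O9 drops to a single bond. At the transition state the reacting atoms H5, C5, C6, O2, C3 and O9 form a ring of six atoms.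

What could you foresee from the structures alone? The forecaster reasoned that no intermediate would form and that the path would run through a single transition state in one stage. The forecaster argued that a carbon-hydrogen bond and a carbon-oxygen bond would both have to break in one motion. It reasoned that the forming oxygen-hydrogen bond and the emerging double bond would repay that only in part. The forecaster thought the aryl ring on C5 would help by stabilising that carbon. It reasoned that the formate would be a modest base at O9 and would push the barrier up somewhat. The forecaster expected C6-O2 to change before H5-O9 because the leaving group would build charge at C6. It reasoned that the forming double bond would then quench that charge as H5 moved across. The forecaster judged that the transition state would be central.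

Now walk along the path, and fix the conventions as you go: energies are given in electronic energy at B3LYP-D3(BJ)/def2-SVP in the gas phase, unless something else is named, and a barrier is counted from the minimum at the reactant end of the path. Bond orders are Wiberg bond orders in the IAO basis.

How many stages does the path run in? The blind forecast that the path would run in one stage holds: along the path the bonds change in one stage.

Keep your eye on the bonds to H5 and on C6-O2. At 49% of the stretch of the path in which the bonds change the electronic energy at B3LYP-D3(BJ)/def2-SVP in the gas phase is 43.3 kcal/mol above the minimum at the reactant end of the path, with H5-O9 at 1.41 Å (bond order 0.25), H5-C5 at 1.22 Å (0.57), C6-O2 at 1.91 Å (0.54).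

Where does the transition state lie? The transition state comes at 55% of the stretch of the path in which the bonds change. The blind forecast that the transition state would be central holds: judged by how far the bond changes have come at the transition state, 54% on average (under 40% early, over 60% late), the transition state is central; the per cent of the stretch says where it lies on the way, which is another measure.

Do C6-O2 and H5-O9 change together or one after the other? The blind forecast that C6-O2 would change before H5-O9 along the path stays open: the calculation does not settle it. At the transition state, C6-O2 and H5-O9 are about equally far along. C6-O2 is half changed at 54% of the stretch of the path in which the bonds change, and H5-O9 is half changed at 55% of that stretch.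

And how high is the barrier? The step has a 49.8 kcal/mol barrier in electronic energy above the minimum at the reactant end of the path at ωB97M-V/def2-TZVP//B3LYP-D3(BJ)/def2-SVP in the gas phase. The path itself has a 45.2 kcal/mol barrier in electronic energy above the minimum at the reactant end of the path at B3LYP-D3(BJ)/def2-SVP in the gas phase. The blind forecast of 46.0 kcal/mol for the barrier in electronic energy above the minimum at the reactant end of the path at B3LYP-D3(BJ)/def2-SVP in the gas phase lies 0.8 kcal/mol over the calculated value and counts as a hit.

Beyond the saddle point, look again at H5-O9 and C6-O2. At 96% of the stretch of the path in which the bonds change the electronic energy at B3LYP-D3(BJ)/def2-SVP in the gas phase is 26.0 kcal/mol above the minimum at the reactant end of the path, with H5-O9 at 0.98 Å (bond order 0.76), H5-C5 at 1.84 Å (0.07), C6-O2 at 2.20 Å (0.08). The point at 96% of that stretch is not the path's end: its energy stands 17.6 kcal/mol above the minimum at the product end of the path. The calculation gives an 8.4 kcal/mol reaction energy in electronic energy between the minima at the two ends of the path at B3LYP-D3(BJ)/def2-SVP in the gas phase.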